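At the reactant end of the path no bond has started to change, and the two molecules have the structures on the left of this scheme: `COCc1cccc([C:5]#[N+:1][S-:4])c1.C[CH:6]=[CH2:3]>>COCc1cccc([C:5]2=[N:1][S:4][CH2:3][C@H:6]2C)c1`. As drawn, from left to right, this step is a 1,3-dipolar cycloaddition of a nitrile sulfide to an alkene.

What is the nitrile sulfide? It is `COCc1cccc([C:5]#[N+:1][S-:4])c1`. Its reacting chain runs C5, N1, S4. C5 is joined to N1 by a triple bond as drawn, N1 carries a formal positive charge, and S4, at the end of the chain, carries a formal negative charge.

What does that chain bear? N1 and S4 carry no group at all. C5 carries a benzene ring. That ring has one other substituent, a methoxymethyl group, and one ring carbon separates the ring position bearing C5 from the ring position bearing this group. The methoxymethyl group therefore sits on the ring and on none of the reacting atoms.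

What is the alkene? It is propene, `[CH2:3]=[CH:6]C`. Its double bond joins C6 to C3. C6 carries a methyl group and one hydrogen, and C3 is a methylene end with two hydrogens.

Which new bonds appear, and between which atoms? Two bonds form. C5-C6 is a new bond between the carbon bearing the benzene ring and the carbon bearing the methyl group. S4-C3 is a new bond between the sulfur and the methylene end. Each end of the chain thus takes one end of the alkene.

What happens to the bonds already there? Neither of the two bonds that change is lost. C6-C3 drops to a single bond. C5-N1, a triple bond on the left of the scheme, is drawn as a double bond on the right.

What stands at the far end of the path? The product is `COCc1cccc([C:5]2=[N:1][S:4][CH2:3][C@H:6]2C)c1`, and it contains a five-membered ring. Going round that ring from C5, the atoms are N1, S4, C3 and C6, and then C5 again. The benzene ring with its methoxymethyl group stays on C5, the methyl group stays on C6, and C3 is now a methylene group between S4 and C6. The formal charges of the nitrile sulfide are gone from the drawn product, and C6 is drawn as a stereocentre.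

At B3LYP-D3(BJ)/def2-SVP in the gas phase: electronic energies, counted from the complex of the two partners; a bond's progress is the share made of its change in Wiberg bond order between the path's two ends. 13.9 kcal/mol is the barrier, -36.1 kcal/mol the reaction energy. At the saddle point C5-C6 measures 2.27 Å (bond order 0.28) and S4-C3 measures 2.71 Å (bond order 0.27). The 410 steps of its class, computed alike, have a median of 27% for how far the two forming bonds have come at the saddle point, and eight of ten lie between 22% and 32%; here it is 28% on the mean: this step lies inside that span. Cut in two at their median reaction energy, -33.6 kcal/mol, these steps part so: the more downhill half has its saddle points at a median of 26%, the other half at 29%: in this class the bonds have come less far at the saddle points of the more downhill steps; this step is of the more downhill half. Beside two other classes computed alike, from the most downhill on, each with its median reaction energy and the median of how far the bonds have come at its saddle points: this step's class, 410 steps: -33.6 kcal/mol, 27%; a [2+2] cycloaddition of a ketene with a carbonyl compound to a beta-lactone, 342 steps: -30.7 kcal/mol, 34%; a loss of carbon dioxide from a 1,3,4-oxathiazol-2-one to a nitrile sulfide, 44 steps: +8.6 kcal/mol, 62%. A next step of this step's class has 5 points to allow for around the class's median: eight of ten or more of its steps keep within that; less far the more downhill that next step is. With the geometries unchanged, a better level, ωB97M-V/def2-TZVP, gives this step a reaction energy of -46.1 kcal/mol. At ωB97M-V/def2-TZVP the median reaction energy for this step's class would be about -44 kcal/mol in place of -33.6 kcal/mol. At ωB97M-V/def2-TZVP the median reaction energy for the loss of carbon dioxide from a 1,3,4-oxathiazol-2-one to a nitrile sulfide would be about +18 kcal/mol in place of +8.6 kcal/mol.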